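`C[C:6](=[O:7])[C@H:2](c1cccnc1)[SiH:3](C)C>>C/[C:6]([O:7][SiH:3](C)C)=[CH:2]/c1cccnc1`

`C[C:6](=[O:7])[C@@H:2](c1ccncc1)[SiH:3](C)C>>C/[C:6]([O:7][SiH:3](C)C)=[CH:2]/c1ccncc1`

Each of the two reactions drawn here, read from left to right, is a 1,3-shift of a silyl group from carbon to oxygen.

Both reactions share the same skeleton and the same change. Each starts from a methyl ketone: C6 carries a methyl group and the carbonyl oxygen O7, and it is joined to C2. C2 carries one hydrogen, a dimethylsilyl group through Si3, and a pyridyl ring. Si3 has two methyl groups and one hydrogen, and these stay on silicon. In both members Si3-C2 breaks and Si3-O7 forms, in the same step. C6-O7 drops to a single bond, and C2-C6 rises to a double bond. The ring is a pyridine, six atoms with one nitrogen among them. That ring is the one group changed between the members, and what differs is the place of its nitrogen. The ring sits directly on C2, an atom that gives up its bond to silicon. In the 3-pyridyl member, one ring carbon stands between the nitrogen and the ring carbon bonded to C2; in the 4-pyridyl member, the nitrogen stands directly across the ring from that carbon. Each product is a silyl enol ether: O7 carries the dimethylsilyl group, C6 carries O7 and the methyl group, and C2 keeps its hydrogen and its pyridyl ring.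

The two barriers have the same kind of zero: the reactant at its lowest located minimum; both kinds of energy rest on the geometries computed at B3LYP-D3(BJ)/def2-SVP, and the harmonic frequencies are computed there too; the barriers are given at B3LYP-D3(BJ)/def2-SVP, in the gas phase, all of them; gaps of 1.0 kcal/mol or less are left uncalled; the free energies are for 298.15 K, each molecule taken as an ideal gas at 1 atm.

In electronic energy, the 3-pyridyl member has a barrier of 35.0 kcal/mol and the 4-pyridyl member one of 33.8 kcal/mol; the gap is 1.2 kcal/mol, and the lower barrier is the 4-pyridyl member's.

The barriers in free energy are 34.4 kcal/mol for the 3-pyridyl member and 33.0 kcal/mol for the 4-pyridyl member: the two lie 1.4 kcal/mol apart, and the 4-pyridyl member has the lower barrier.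

The barriers move by -0.6 kcal/mol for the 3-pyridyl member and by -0.8 kcal/mol for the 4-pyridyl member between electronic energy and free energy; the gap, the 4-pyridyl member's barrier less the 3-pyridyl member's, goes from -1.2 kcal/mol to -1.4 kcal/mol: a move of 0.2 kcal/mol.

With 196 pairs of 185 reactions of this class counted, the median size of a barrier's move is 0.4 kcal/mol, that of a gap's move 0.5 kcal/mol; 0.9 kcal/mol or less is the move of eight gaps in ten; counted over the 127 pairs whose gap is called in electronic energy: the same order in free energy in 105, the other order in none, too close to call in 22; the count takes in this pair too.

Should a further pair of this class come up, what the gap is in electronic energy serves as the estimate in free energy, and eight of ten stay within 0.9 kcal/mol of that; the barriers themselves move no further in this class: 0.4 kcal/mol in the median against 0.5 kcal/mol; none of these numbers says how accurate the harmonic treatment is.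

For this pair the gap's move is 0.2 kcal/mol: within the 0.9 kcal/mol that covers eight cases of ten; the pair's order holds: the 4-pyridyl member has the lower barrier in electronic energy and in free energy.

How often such an estimate holds was counted on some computed cases of the class; for further cases it may hold less often.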